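`C[C@@:5]12C(C=O)=[C:9](C)[C@@H:1]([N:2]=[N:8]1)[N:10]=[N:7]2`

Let me start at the two bridgeheads. C5 carries a methyl group and is bonded to N7 and N8. C1 carries a hydrogen and is bonded to N2 and N10. Three bridges join these two carbons. One holds N7 and N10, another holds N2 and N8, and the third is a carbon-carbon double bond. That third bridge has a formyl group on the carbon next to C5 and the second methyl group on C9, next to C1.

Here is the step as drawn: `C[C@@:5]12C(C=O)=[C:9](C)[C@@H:1]([N:2]=[N:8]1)[N:10]=[N:7]2>>C[c:5]1c(C=O)[c:9](C)[cH:1][n:2][n:8]1.[N:10]#[N:7]`.

I read off the changes. C5-N7 breaks. N10-C1 breaks. N7 and N10 leave as dinitrogen. The remaining atoms stay as a six-membered ring that carries both methyl groups and the formyl group.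

The step drawn here, read from left to right, is a retro-Diels-Alder loss of dinitrogen from the bicyclic adduct of an azine and an alkyne.

The saddle point and the minima on both sides were optimised at B3LYP-D3(BJ)/def2-SVP. Every other level here is a single point on those structures. What follows is electronic energy at B3LYP-D3(BJ)/def2-SVP in the gas phase wherever nothing else is named, with each barrier counted from the reactant at its lowest located minimum.

What does each of the other levels do to the barrier? And what barrier stands at each level? I take the shifts one level at a time, one functional after another.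

I start with B3LYP-D3(BJ)/def2-TZVP. Going from B3LYP-D3(BJ)/def2-SVP to B3LYP-D3(BJ)/def2-TZVP//B3LYP-D3(BJ)/def2-SVP, in electronic energy in the gas phase, moves the barrier, counted from the reactant at its lowest located minimum, by 0.7 kcal/mol, which counts as about the same.

Next comes PBE0-D3(BJ)/def2-SVP. Going from B3LYP-D3(BJ)/def2-SVP to PBE0-D3(BJ)/def2-SVP//B3LYP-D3(BJ)/def2-SVP, in electronic energy in the gas phase, raises the barrier, counted from the reactant at its lowest located minimum, by 1.3 kcal/mol.

Then I take PBE0-D3(BJ)/def2-TZVP. Going from B3LYP-D3(BJ)/def2-SVP to PBE0-D3(BJ)/def2-TZVP//B3LYP-D3(BJ)/def2-SVP, in electronic energy in the gas phase, moves the barrier, counted from the reactant at its lowest located minimum, by 0.8 kcal/mol, which counts as about the same.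

Now M06-2X/def2-TZVP. Going from B3LYP-D3(BJ)/def2-SVP to M06-2X/def2-TZVP//B3LYP-D3(BJ)/def2-SVP, in electronic energy in the gas phase, moves the barrier, counted from the reactant at its lowest located minimum, by 0.1 kcal/mol, which counts as about the same.

I finish the shifts with ωB97X-D/def2-TZVP. Going from B3LYP-D3(BJ)/def2-SVP to ωB97X-D/def2-TZVP//B3LYP-D3(BJ)/def2-SVP, in electronic energy in the gas phase, moves the barrier, counted from the reactant at its lowest located minimum, by 0.8 kcal/mol, which counts as about the same.

Now the barriers themselves, in the same order. The calculation gives the step a barrier above the reactant at its lowest located minimum, in electronic energy at B3LYP-D3(BJ)/def2-SVP in the gas phase that comes to 1.5 kcal/mol. I write down a barrier above the reactant at its lowest located minimum, in electronic energy at B3LYP-D3(BJ)/def2-TZVP//B3LYP-D3(BJ)/def2-SVP in the gas phase that comes to 0.8 kcal/mol. Then there is a barrier above the reactant at its lowest located minimum, in electronic energy at PBE0-D3(BJ)/def2-SVP//B3LYP-D3(BJ)/def2-SVP in the gas phase that comes to 2.8 kcal/mol. Next I note a barrier above the reactant at its lowest located minimum, in electronic energy at PBE0-D3(BJ)/def2-TZVP//B3LYP-D3(BJ)/def2-SVP in the gas phase that comes to 2.3 kcal/mol. The step also has a barrier above the reactant at its lowest located minimum, in electronic energy at M06-2X/def2-TZVP//B3LYP-D3(BJ)/def2-SVP in the gas phase that comes to 1.4 kcal/mol. I close this set with a barrier above the reactant at its lowest located minimum, in electronic energy at ωB97X-D/def2-TZVP//B3LYP-D3(BJ)/def2-SVP in the gas phase that comes to 2.3 kcal/mol.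

One question remains. What energy separates the two sides, the bicyclic reactant and the ring plus dinitrogen? I keep the same order of levels. The step carries a -56.2 kcal/mol reaction energy between the separate, relaxed molecules of the two sides, in electronic energy at B3LYP-D3(BJ)/def2-SVP in the gas phase. I write down a -60.4 kcal/mol reaction energy between the separate, relaxed molecules of the two sides, in electronic energy at B3LYP-D3(BJ)/def2-TZVP//B3LYP-D3(BJ)/def2-SVP in the gas phase. Then there is a -48.6 kcal/mol reaction energy between the separate, relaxed molecules of the two sides, in electronic energy at PBE0-D3(BJ)/def2-SVP//B3LYP-D3(BJ)/def2-SVP in the gas phase. Next I note a -51.0 kcal/mol reaction energy between the separate, relaxed molecules of the two sides, in electronic energy at PBE0-D3(BJ)/def2-TZVP//B3LYP-D3(BJ)/def2-SVP in the gas phase. The step also has a -61.5 kcal/mol reaction energy between the separate, relaxed molecules of the two sides, in electronic energy at M06-2X/def2-TZVP//B3LYP-D3(BJ)/def2-SVP in the gas phase. I end with a -60.1 kcal/mol reaction energy between the separate, relaxed molecules of the two sides, in electronic energy at ωB97X-D/def2-TZVP//B3LYP-D3(BJ)/def2-SVP in the gas phase.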